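At the reactant end of the path two separate molecules lie side by side. One is `CCOC(=O)[C:8]#[N+:1][O-:2]`, in which the carbon C8 carries an ethyl ester group and is drawn with a triple bond to N1, while N1 bears a formal positive charge and its neighbour O2 a formal negative one. The other is `C/[CH:7]=[CH:4]/C=O`, an alkene whose carbon C7 carries a methyl group and whose carbon C4 carries an aldehyde group. The product is `CCOC(=O)[C:8]1=[N:1][O:2][C@@H:7](C)[C@@H:4]1C=O`, a ring of five atoms as drawn, with the ester, the aldehyde and the methyl group on three neighbouring ring carbons.

Comparison of the drawn structures fixes what has to happen. The bond C8-C4 forms and the bond O2-C7 forms. Within the first molecule C8-N1 drops to a double bond, and within the alkene C4-C7 drops to a single bond. At the transition state the reacting atoms C8, N1, O2, C7 and C4 make up a ring of five atoms.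

Three questions remain open. How many stages does the path have? Where on it does the transition state lie? How high is the barrier?

Two conventions are needed for what comes next. For the electronic structure, bond orders are Wiberg bond orders in the IAO basis. For the energies, barriers are counted from the complex of the two partners; unless something else is named they are given in electronic energy, in the gas phase, at B3LYP-D3(BJ)/def2-SVP.

The place to look at the start of the stretch is the pair of contacts between the two molecules, carbon to carbon on one side and oxygen to carbon on the other: at 2% of the stretch of the path in which the bonds change the electronic energy at B3LYP-D3(BJ)/def2-SVP in the gas phase is 7.8 kcal/mol above the complex of the two partners, with C8-C4 at 2.57 Å (bond order 0.05), O2-C7 at 2.59 Å (0.06).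

As to the shape of the profile, the path has a single stage. On the location of the saddle point the calculation finds that the transition state lies at 34% of the stretch of the path in which the bonds change, and judged by how far the bond changes have come, the transition state is early.

The next thing to inspect is the same pair of contacts beyond the saddle point, together with the energy there: at 48% of the stretch of the path in which the bonds change the electronic energy at B3LYP-D3(BJ)/def2-SVP in the gas phase is 11.6 kcal/mol above the complex of the two partners, with C8-C4 at 2.03 Å (bond order 0.48), O2-C7 at 2.17 Å (0.37). The progress of each new bond is also given separately. For the carbon-carbon contact, C8-C4 is half changed at 48% of the stretch of the path in which the bonds change; for the oxygen-carbon contact, O2-C7 is half changed at 56% of that stretch. Nothing beyond these two positions is claimed here about the relation of the two bonds.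

What is left is the height of the saddle point itself. The path's own profile has a barrier of 14.0 kcal/mol in electronic energy above the complex of the two partners at B3LYP-D3(BJ)/def2-SVP in the gas phase. A single-point energy on the same geometries yields a barrier of 16.2 kcal/mol in electronic energy above the complex of the two partners at ωB97M-V/def2-TZVP//B3LYP-D3(BJ)/def2-SVP in the gas phase.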